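The forecaster had before it the two drawn structures, the list of bonds that change, the method and the medium. It had no geometry of the saddle point, no energy, no bond order and no charge. The reactant is `[H]/[N:1]=[CH:7]/NC(C)(C)[C:2](=O)[CH3:8]`, an open chain that carries an imine nitrogen N1 on the carbon C7 and, beyond a carbon with two methyl groups, a ketone carbon C2 that bears the methyl carbon C8. The product is `CC1(C)N[CH:7]([CH3:8])[NH:1][C:2]1=O`, a ring of five atoms. Between the two drawings N1-C2 forms and closes that ring, C8-C2 breaks, C7-C8 forms, and C7-N1 drops to a single bond. The four reacting atoms N1, C2, C8 and C7 make up a ring of four atoms at the transition state.

From these drawings the forecaster reasoned that the methyl group would have to shift between two carbons that are bridged by the nitrogen. It argued that a methyl carbon should be a poor migrating group, since it would have only the electrons of its sigma bond to bridge with. The forecaster thought that the two methyl groups on the chain and the nucleophilic nitrogen would help the ring closure, but it judged that this help would weigh little against the cost of breaking a carbon-carbon bond whose replacement is only partly made. A very high barrier was therefore expected. For the geometry, the forecaster pictured the methyl group roughly between its two carbons, and it expected the new carbon-carbon bond to be still long. The forecaster reasoned that the nitrogen-carbon bond would be the cheapest of the changes, so that it should be the more advanced one. The forecaster concluded that the transition state would be central.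

Now the calculated geometry. The saddle point shows lengths of 2.42 Å for C7-C8 and 1.54 Å for N1-C2 and 2.26 Å for C8-C2 at the transition state. For the electronic picture one convention is needed: the charges are IAO charges and the bond orders are of Wiberg's kind, in the IAO basis, at B3LYP-D3(BJ)/def2-SVP on the data set's geometries. The calculation gives C7-C8 with a bond order of 0.24 at the transition state, N1-C2 with a bond order of 0.80 and C8-C2 with a bond order of 0.34. The fourth bond of the small ring appears as C7-N1 with a bond order of 1.21. On how far each has come: C7-C8 has made 24% of its change in bond order, and N1-C2 has made 61% of its change in bond order. For the breaking bond, C8-C2 has made 66% of its change in bond order. Over all of them, the three forming and breaking bonds have made 50% of their change in bond order on average. On the migrating carbon the calculation finds a charge of -0.69 e on C8, and on the carbon that it leaves a charge of 0.41 e on C2.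

The energies need their convention as well: unless something else is named, an energy here is an electronic energy at B3LYP-D3/TZVP in the gas phase, and a barrier is counted from the reactant as the data set optimised it on its own. Bond orders and charges are ours, at B3LYP-D3(BJ)/def2-SVP on the geometries of the RGD1 data set; the energies are that set's own, at B3LYP-D3/TZVP; the set assigned the saddle point to this reaction with a trained classifier, and it reports no path followed from it at a DFT level. The calculation gives a barrier in electronic energy at B3LYP-D3/TZVP in the gas phase (above the reactant as the data set optimised it on its own) that comes to 68.7 kcal/mol. Between the two sides it gives a reaction energy of -15.9 kcal/mol in electronic energy at B3LYP-D3/TZVP in the gas phase (between the molecules of the two sides, each as the data set optimised it on its own). For the back reaction it gives a reverse barrier in electronic energy at B3LYP-D3/TZVP in the gas phase (above the product as the data set optimised it on its own) that comes to 84.6 kcal/mol.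

The verdicts can be taken item by item. On the barrier: the blind forecast of 65.0 kcal/mol for the barrier in electronic energy at B3LYP-D3/TZVP in the gas phase (above the reactant as the data set optimised it on its own) lies 3.7 kcal/mol under the calculated value. On the new carbon-carbon bond: the blind forecast of 2.10 Å for C7-C8 at the transition state is 0.32 Å shorter than the calculated value. On the ring-closing bond: the forecast of 1.70 Å for N1-C2 is 0.16 Å longer than the calculated value. On the position of the saddle point: the blind forecast that the transition state would be central holds: the saddle point is central.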